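We write the step on the board, `CC(=O)[CH:4]=[N+:8]=[N-:6].CCC(=O)[C:7](C)=[CH2:3]>>CCC(=O)[C@:7]1(C)[C@@H:4](C(C)=O)[N:8]=[N:6][CH2:3]1`, and start with the bonds: C4-C7 and N6-C3 have to be made. As drawn, no bond breaks outright. C4-N8 drops to a single bond, and C7-C3 drops to a single bond.

Let us read the two partners slowly. C4 carries an acetyl group and one hydrogen, and it is bonded to N8, which is bonded to the terminal nitrogen N6. C7 carries a methyl group and a propanoyl group, and its double bond runs to the methylene end C3. In the product, C4 and C7 are neighbours in a ring of five atoms, closed through N8, N6 and C3.

As drawn, from left to right, this step is a 1,3-dipolar cycloaddition of a diazo compound to an alkene.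

At the saddle point the reacting atoms form a ring of five atoms. The saddle point and the minima on both sides are optimised at B3LYP-D3(BJ)/def2-SVP, and every other level is a single point on those geometries. How high is this saddle point, and how far does that number differ from level to level? Which way does each shift go?

The level is B3LYP-D3(BJ)/def2-SVP in the gas phase, the energies are given in electronic energy and a barrier is counted from the separated molecules, unless something else is named.

We take the shifts before the barriers, starting with a single point at another functional. In the calculation, from B3LYP-D3(BJ)/def2-SVP to M06-2X/6-311+G(d,p)//B3LYP-D3(BJ)/def2-SVP the barrier, counted from the separated molecules, rises by 4.0 kcal/mol; both barriers are in electronic energy in the gas phase. The next single point carries another basis set: from B3LYP-D3(BJ)/def2-SVP to M06-2X/def2-TZVP//B3LYP-D3(BJ)/def2-SVP the barrier, counted from the separated molecules, rises by 7.1 kcal/mol; both barriers are in electronic energy in the gas phase. The last one on our board has a different functional again: from B3LYP-D3(BJ)/def2-SVP to ωB97X-D/def2-SVP//B3LYP-D3(BJ)/def2-SVP the barrier, counted from the separated molecules, rises by 2.8 kcal/mol; both barriers are in electronic energy in the gas phase.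

Now the barriers themselves, in the same order. With the saddle point and the minima on both sides kept as optimised at B3LYP-D3(BJ)/def2-SVP, the barrier in electronic energy above the separated molecules in the gas phase comes to 12.3 kcal/mol at B3LYP-D3(BJ)/def2-SVP, 16.3 kcal/mol at M06-2X/6-311+G(d,p), 19.4 kcal/mol at M06-2X/def2-TZVP and 15.1 kcal/mol at ωB97X-D/def2-SVP.

We turn to the two ends of the path, the separate reactants and the product `CCC(=O)[C@@]1(C)CN=N[C@@H]1C(C)=O`. We begin with a reaction energy that comes to -23.8 kcal/mol in electronic energy between the separate, relaxed molecules of the two sides at B3LYP-D3(BJ)/def2-SVP in the gas phase. Beside it we write a reaction energy that comes to -29.0 kcal/mol in electronic energy between the separate, relaxed molecules of the two sides at M06-2X/6-311+G(d,p)//B3LYP-D3(BJ)/def2-SVP in the gas phase. The next line on the board carries a reaction energy that comes to -25.1 kcal/mol in electronic energy between the separate, relaxed molecules of the two sides at M06-2X/def2-TZVP//B3LYP-D3(BJ)/def2-SVP in the gas phase. The board ends with a reaction energy that comes to -32.3 kcal/mol in electronic energy between the separate, relaxed molecules of the two sides at ωB97X-D/def2-SVP//B3LYP-D3(BJ)/def2-SVP in the gas phase.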